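Reading `O=[S@:9](C1CC1)[O:4][CH2:6][CH:1]=[CH2:2]>>O=[S:9](C1CC1)([CH2:2][CH:1]=[CH2:6])=[O:4]`, C2-S9 has to be made and C6-O4 has to be broken. The step drawn here, read from left to right, is a [2,3] rearrangement of an allyl sulfinate to an allyl sulfone. The reactant `[CH2:2]=[CH:1][CH2:6][O:4][S@:9](=O)C1CC1` carries a three-carbon chain on oxygen: O4 links S9 to the methylene carbon C6, C6 is joined to C1, and C1 and C2 share the double bond, with C2 as the methylene end. S9 is a stereocentre as drawn, and beside O4 it carries a cyclopropyl ring and a doubly bonded oxygen. At the saddle point, S9, O4, C6, C1 and C2 form a ring of five atoms. In the product `[CH2:6]=[CH:1][CH2:2][S:9](=O)(=[O:4])C1CC1`, C2 is bound to S9 by the new bond, C2-C1 drops to a single bond, C1-C6 rises to a double bond, O4-S9 rises to a double bond, and C6 is now the methylene end. Gas phase, electronic energies, barriers from the reactant at its lowest located minimum; the geometries come from B3LYP-D3(BJ)/def2-SVP. -1.6 kcal/mol: by so much this step's barrier moves from M06-2X/def2-TZVP, 38.1 kcal/mol, to ωB97M-V/def2-TZVP, 36.5 kcal/mol. The median move among 98 steps of its class computed alike is -1.5 kcal/mol; the middle eight tenths reach from -1.9 kcal/mol to -1.1 kcal/mol: this step lies inside that span. The ωB97M-V/def2-TZVP barrier of a next step computed alike is estimated from its M06-2X/def2-TZVP barrier by adding the class's median, and 0.4 kcal/mol is the allowance: of the steps counted, eight of ten or more bear that out. This step's own barriers, 38.1 kcal/mol at M06-2X/def2-TZVP and 36.5 kcal/mol at ωB97M-V/def2-TZVP, differ by 1.6 kcal/mol; the class's median added gives a sum of 36.6 kcal/mol, 0.1 kcal/mol away: within the allowance. The 98 steps counted include this step.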